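The account starts at the reactant end of the path, with the structures as drawn: `C[Si-:9](C)[S@@H+:5]CC1CCC1>>C[SiH:9](C)[S:5]CC1CCC1`. On the left, Si9 carries two methyl groups and a formal negative charge, and it is bonded to S5. S5 carries a formal positive charge and has three neighbours: Si9, H5 and a methylene group. That methylene group leads on to a carbon ring. The ring has four members and is drawn alike on both sides of the arrow. On the right, both formal charges are gone. Si9 now carries the former H5 beside its two methyl groups and S5, and S5 has two neighbours, Si9 and the methylene group. The count of neighbours at Si9 therefore goes from three to four, and the count at S5 goes from three to two. The step drawn here, read from left to right, is a shift of a hydrogen from sulfur to silicon in the Lewis adduct of a silylene with a single thiol molecule, the second half of the insertion into the S-H bond, computed in the gas phase. Reading the two sides against each other leaves two bonds that must change: Si9-H5 forms and S5-H5 breaks. Neither the methyl groups nor the ring take part in these changes as drawn. H5 is the one atom that exchanges a neighbour, and it passes between two atoms that are bonded to each other on both sides of the arrow, so Si9, S5 and H5 are the atoms to watch.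

The charges are IAO charges and the bond orders are of Wiberg's kind, in the IAO basis. Unless the sentence names something else, read every energy as electronic energy at B3LYP-D3(BJ)/def2-SVP in the gas phase and every barrier as measured from the minimum at the reactant end of the path. The atoms to look at along the path are H5 and its two partners, Si9 and S5: at 8% of the stretch of the path in which the bonds change, the electronic energy at B3LYP-D3(BJ)/def2-SVP in the gas phase is 5.9 kcal/mol above the minimum at the reactant end of the path, with Si9-H5 at 2.29 Å (bond order 0.07), S5-H5 at 1.37 Å (0.90). The path runs in one stage. Where does the transition state lie? The transition state lies at 59% of the stretch of the path in which the bonds change. Is that position early, central or late by the bond orders? Early or late is judged here by the bond orders: on average the two forming and breaking bonds have come 54% of their way at the transition state (early under 40%, late over 60%), which makes it central; the place on the way, in per cent of the stretch, is a second measure. How high does the transition state stand? The computed climb comes to a barrier of 9.6 kcal/mol at B3LYP-D3(BJ)/def2-SVP in the gas phase, in electronic energy, above the minimum at the reactant end of the path. Beside it the calculation places a barrier of 12.9 kcal/mol at ωB97M-V/def2-TZVP//B3LYP-D3(BJ)/def2-SVP in the gas phase, in electronic energy, above the minimum at the reactant end of the path. At the transition state, the bonds to read are Si9-H5 and S5-H5: at 59% of the stretch of the path in which the bonds change, the electronic energy at B3LYP-D3(BJ)/def2-SVP in the gas phase is 9.6 kcal/mol above the minimum at the reactant end of the path, with Si9-H5 at 1.70 Å (bond order 0.49), S5-H5 at 1.60 Å (0.47). The path goes on beyond the point at 59% of that stretch: the energy there is still 61.8 kcal/mol above the minimum at the product end of the path. The calculation gives a -52.2 kcal/mol reaction energy at B3LYP-D3(BJ)/def2-SVP in the gas phase, in electronic energy, between the minima at the two ends of the path.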